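Bonds to account for in `C1COC([C:6]#[N+:9][S-:3])O1.CC/[CH:2]=[N:1]/C>>CC[C@H:2]1[C:6](C2OCCO2)=[N:9][S:3][N:1]1C`: C6-C2 and S3-N1 form. No atom leaves either partner. C2-N1 drops to a single bond, and C6-N9, drawn triple on the left, is drawn double on the right. On the left S3 carries the formal negative charge and N9 the formal positive one; on the right both are neutral. Walk around the new ring: C2, C6, N9, S3, N1, and back to C2. C2 keeps its ethyl group, N1 its methyl group, and C6 its ring with two oxygens.

The step drawn here, read from left to right, is a 1,3-dipolar cycloaddition of a nitrile sulfide to an imine. This way round is one of two ways in which these two partners could add; calculation alone does not settle which way such partners take in an experiment.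

Now the questions for these notes. What do I write down as the barrier of this one saddle point? From which zero is it counted? How far does the number move with the level of theory?

I need a convention before any number: the setting, unless another is named: electronic energy, ωB97M-V/def2-TZVP//B3LYP-D3(BJ)/def2-SVP, the gas phase, with a barrier measured from the separated molecules. For this step the calculation gives a barrier of 16.3 kcal/mol at ωB97M-V/def2-TZVP//B3LYP-D3(BJ)/def2-SVP in the gas phase, in electronic energy, above the separated molecules.

Now the starting point. Count from the partners once they have met and the step shows a barrier of 20.4 kcal/mol at ωB97M-V/def2-TZVP//B3LYP-D3(BJ)/def2-SVP in the gas phase, in electronic energy, above the complex of the two partners. How far apart do the two zeros lie? Counted from the complex of the two partners the barrier in electronic energy at B3LYP-D3(BJ)/def2-SVP in the gas phase is 6.3 kcal/mol higher than counted from the separated molecules. One caution: in a basis of this size each partner borrows the other's basis functions once the two are close, which lowers the complex and the transition state by a few kcal/mol against the separated molecules (basis-set superposition).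

Next variable: the level of theory. I want every value in one line for later. One set of structures, the saddle point and the minima on both sides as optimised at B3LYP-D3(BJ)/def2-SVP, gives a barrier in electronic energy above the separated molecules in the gas phase of 10.4 kcal/mol at B3LYP-D3(BJ)/def2-SVP, 21.6 kcal/mol at B3LYP/6-31G(d), 13.9 kcal/mol at B3LYP-D3(BJ)/def2-TZVP, 18.1 kcal/mol at M06-2X/def2-TZVP and 16.3 kcal/mol at ωB97M-V/def2-TZVP. The reference for each shift is the level that made the geometries. First entry: with B3LYP-D3(BJ)/def2-SVP as the reference, B3LYP/6-31G(d)//B3LYP-D3(BJ)/def2-SVP gives a barrier, counted from the separated molecules, that is 11.2 kcal/mol higher, in electronic energy in the gas phase. Second entry: with B3LYP-D3(BJ)/def2-SVP as the reference, B3LYP-D3(BJ)/def2-TZVP//B3LYP-D3(BJ)/def2-SVP gives a barrier, counted from the separated molecules, that is 3.5 kcal/mol higher, in electronic energy in the gas phase. Third entry: with B3LYP-D3(BJ)/def2-SVP as the reference, M06-2X/def2-TZVP//B3LYP-D3(BJ)/def2-SVP gives a barrier, counted from the separated molecules, that is 7.7 kcal/mol higher, in electronic energy in the gas phase. Reasons for the shifts stay open in these notes, and so does any ranking of the levels.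

Last, where the step leads. The path ends with a reaction energy of -24.1 kcal/mol at B3LYP-D3(BJ)/def2-SVP in the gas phase, in electronic energy, between the minima at the two ends of the path. It also carries a reaction energy of -34.4 kcal/mol at ωB97M-V/def2-TZVP//B3LYP-D3(BJ)/def2-SVP in the gas phase, in electronic energy, between the minima at the two ends of the path.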